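A: `[Pd:3](<-[C:5]1N(c2c(C)cc(C)cc2C)C=CN1c1c(cc(cc1C)C)C)([Br:6])[C@@H:1](C(=O)OC)[CH2:4]c1ccc(C2OC[C@@H](C(OCc3ccccc3)=O)N=2)cc1F>>[PdH:3]<-1([Br:6])(<-[CH:1](=[CH:4]1c1c(F)cc(C2OC[C@@H](C(=O)OCc3ccccc3)N=2)cc1)C(OC)=O)<-[C:5]1N(c2c(cc(C)cc2C)C)C=CN1c1c(cc(cc1C)C)C` Start at the far end, at the benzyl ester. It hangs on the ring carbon of an oxazoline that also bonds to the ring nitrogen, and that carbon is a stereocentre. The oxazoline's other end, the carbon between its oxygen and nitrogen, bonds to a benzene ring. Across that benzene ring stands C4, with a fluorine on the ring carbon beside it. C4 carries H4 and bonds to C1, and C1 holds a methyl ester and sits on Pd3.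

B: The source of the geometries and energies is a neural network potential, OrbMol v2.

A: What else sits on Pd3?

B: The ligands on Pd3 at the start include a dimesityl imidazolylidene carbene and bromide. C5 is the carbene carbon, between the two ring nitrogens, and each nitrogen bears a benzene ring with three methyl groups.

A: What kind of step is this?

B: What happens here is the loss of a beta hydrogen from a palladium alkyl to the metal.

A: Which atoms move?

B: In the drawing Pd3-H4 forms while C4-H4 breaks; C4 joins Pd3 as part of the bound alkene.

A: Does the drawing hide any contact at the start?

B: It is not drawn, but at the start H4 and C4 are already held by Pd3, an agostic contact.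

A: How do the groups stand around Pd3?

B: At the start C1 stands across Pd3 from C5, at the end the former H4 from Br6; rearranged forms were left out.

A: And what geometry does the alkene take?

B: The bound alkene ends with its two groups on opposite sides of the double bond.

A: Follow the hydrogen first. How far does it travel?

B: At the start C4-H4 is 1.23 Å, at the saddle point 1.65 Å. Pd3-H4 runs from 1.56 Å in the transition state to 1.53 Å at the end.

A: And the two carbons that become the alkene?

B: Pd3-C4 runs from 2.26 Å at the start to 2.21 Å at the transition state. At the saddle point Pd3-C1 comes to 2.13 Å; it is 2.05 Å at the start and 2.24 Å at the end. At the start C1-C4 is 1.48 Å, at the transition state 1.41 Å, at the end 1.37 Å.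

A: What do the two ligands do meanwhile?

B: At the start Pd3-C5 is 2.06 Å, at the saddle point 2.04 Å, at the end 2.00 Å. Pd3-Br6 passes from 2.44 Å at the start to 2.50 Å in the transition state and to 2.55 Å at the end.

A: Now the energies. Where do they come from?

B: OrbMol v2 aims to copy ωB97M-V/def2-TZVPD; a small network taught at that level on similar steps corrected the electronic energies.

A: What do they leave out?

B: Electronic energies include no zero-point energy, and a hydrogen moves in this step.

A: On what scale do we read them?

B: Energies are gas-phase electronic energy, measured from the starting form. The hydrogen crosses a 1.5 kcal/mol barrier.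

A: How many conformers stand behind that?

B: One initial conformer lies behind the barrier.

A: Where does the step finish?

B: The step ends 2.9 kcal/mol below its start. In one direction, forward or back, the barrier lies near the method's error.

A: What about the rest of the cycle?

B: Just this step of the cycle was calculated.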